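Methyl member: `C[CH:7]=[C:3]=O.COC(C[CH:5]=[O:2])OC>>COC(C[C@@H:5]1[C@H:7](C)[C:3](=O)[O:2]1)OC`

Fluoro member: `O=[C:3]=[CH:7]F.COC(C[CH:5]=[O:2])OC>>COC(C[C@H:5]1[C@@H:7](F)[C:3](=O)[O:2]1)OC`

The pair shown is made of two reactions of a single class: from left to right as drawn, a [2+2] cycloaddition of a ketene with a carbonyl compound to a beta-lactone each time.

One change separates the two reactions: the methyl member carries a methyl group on C7, and the fluoro member carries a fluorine atom on C7. Left-hand side, each member: two separate molecules. One is the ketene, a chain of C7, C3 and a terminal oxygen, with C7 doubly bonded to C3. The other is the aldehyde, identical in the methyl member and the fluoro member, with C5 doubly bonded to O2 and two methoxy groups at the end of a two-carbon chain on C5. Right-hand side, each member: one molecule, the beta-lactone. Its ring has four atoms, running O2, C3, C7, C5 and back to O2. New on the right, for both members: C7-C5 and C3-O2, each a new bond. Gone: no atom pair comes apart entirely, but C7-C3 drops to a single bond and C5-O2 drops to a single bond. The changed group stands directly on C7 on each side, so it sits on an atom whose bonds change. On the left C7 is the ketene's end carbon; on the right C7 is a ring carbon bonded to C5 and C3.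

One definition serves both members: right-hand side less left-hand side, taken between the separate, relaxed molecules of the two sides; what is compared throughout is the electronic reaction energy in the gas phase; two reaction energies within 1.0 kcal/mol of each other are too close to call; otherwise the more negative one is named as the lower; the four numbers rest on the structures optimised at B3LYP-D3(BJ)/def2-SVP.

The methyl member has a reaction energy of -33.8 kcal/mol at M06-2X/def2-TZVP, the fluoro member one of -45.2 kcal/mol, so that the fluoro member lies 11.4 kcal/mol lower.

The reaction energies at ωB97M-V/def2-TZVP are -35.5 kcal/mol (the methyl member) and -46.4 kcal/mol (the fluoro member): the fluoro member is lower in reaction energy by 10.9 kcal/mol.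

The fluoro member's reaction energy less the methyl member's equals the energy of an exchange on paper, in which the fluoro member's reaction runs forwards and the methyl member's backwards.

On going from M06-2X/def2-TZVP to ωB97M-V/def2-TZVP the reaction energy of the methyl member shifts by -1.7 kcal/mol, the one of the fluoro member by -1.2 kcal/mol; the difference reads -11.4 kcal/mol at M06-2X/def2-TZVP and -10.9 kcal/mol at ωB97M-V/def2-TZVP and so changes by 0.5 kcal/mol.

From 357 reactions of this class 461 pairs were formed and counted: 0.3 kcal/mol is the median size of a difference's change, 1.6 kcal/mol that of a reaction energy's shift; in eight pairs out of ten the change is 0.5 kcal/mol or less; a lower member can be named at M06-2X/def2-TZVP in 388 pairs: at ωB97M-V/def2-TZVP the same member is lower in 384, the other in none, and the call is too close in 4; that count includes this pair.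

For a pair of the class that was not counted, carry the difference at M06-2X/def2-TZVP over unchanged; eight times out of ten the difference at ωB97M-V/def2-TZVP lies within 0.5 kcal/mol of that; of the 388 ranked pairs the ranking survives in 384; single reaction energies are shifted at least twice as much, 1.6 kcal/mol against 0.3 kcal/mol in the median; the counts compare one setting with the other and give no verdict on either level.

The rule, applied to this pair, misses by 0.5 kcal/mol, within the 0.5 kcal/mol allowed; the ranking is the same both times: the fluoro member lies lower at M06-2X/def2-TZVP and at ωB97M-V/def2-TZVP.

How often such an estimate holds was counted on some computed cases of the class; for further cases it may hold less often.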